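Bonds to track in `C[O:1][C:4]Cl.N#Cc1ccc([SiH3:7])cc1>>C[O:1][C@@H:4](Cl)[SiH2:7]c1ccc(C#N)cc1`: C4-Si7 forms, C4-H7 forms, Si7-H7 breaks. C4 starts out with two neighbours, O1 of the methoxy group and a chlorine. Si7 starts with the benzene ring, which carries a cyano group across from it, and three hydrogens, H7 among them. In the product C4 holds four neighbours: O1, the chlorine, Si7 and the former H7. As drawn, from left to right, this step is an insertion of a singlet carbene into the Si-H bond of a hydrosilane.

Open points for myself: how high is the saddle point on the way there, how many different numbers can be quoted for that one saddle point, and what does each of them count?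

Fix the convention before any number: unless something else is named, an energy here is an electronic energy at ωB97M-V/def2-TZVP on geometries from B3LYP-D3(BJ)/def2-SVP in the gas phase and a barrier is counted from the complex of the two partners. On that footing the calculation gives a 10.9 kcal/mol barrier above the complex of the two partners, in electronic energy at ωB97M-V/def2-TZVP//B3LYP-D3(BJ)/def2-SVP in the gas phase.

Now the same saddle point, one kind of energy after another. Zero-point energy is the vibrational energy that a molecule retains even in its lowest quantum state. With that term included, the step has an 11.0 kcal/mol barrier above the complex of the two partners, in electronic energy with zero-point energy at ωB97M-V/def2-TZVP//B3LYP-D3(BJ)/def2-SVP in the gas phase. As a cross-check on the geometry's own level, going from electronic energy to electronic energy with zero-point energy at B3LYP-D3(BJ)/def2-SVP in the gas phase moves the barrier, counted from the complex of the two partners, by 0.1 kcal/mol: the two values count as about the same. Enthalpy is next on the list, and here the step comes with a 9.9 kcal/mol barrier above the complex of the two partners, in enthalpy at ωB97M-V/def2-TZVP//B3LYP-D3(BJ)/def2-SVP in the gas phase. For enthalpy on the geometry's level, going from electronic energy to enthalpy at B3LYP-D3(BJ)/def2-SVP in the gas phase moves the barrier, counted from the complex of the two partners, by 1.0 kcal/mol: the two values count as about the same. Then comes free energy, where the step shows a 13.2 kcal/mol barrier above the complex of the two partners, in free energy (harmonic, 1 atm) at ωB97M-V/def2-TZVP//B3LYP-D3(BJ)/def2-SVP in the gas phase. Changing the standard state gives a 13.2 kcal/mol barrier above the complex of the two partners, in free energy (harmonic, 1 M) at ωB97M-V/def2-TZVP//B3LYP-D3(BJ)/def2-SVP in the gas phase. Treating the low modes differently gives a 12.3 kcal/mol barrier above the complex of the two partners, in free energy (low modes after Grimme, 1 atm) at ωB97M-V/def2-TZVP//B3LYP-D3(BJ)/def2-SVP in the gas phase, and the other standard state gives a 12.3 kcal/mol barrier above the complex of the two partners, in free energy (low modes after Grimme, 1 M) at ωB97M-V/def2-TZVP//B3LYP-D3(BJ)/def2-SVP in the gas phase. Back on the geometry's level, going from electronic energy to free energy (harmonic, 1 atm) at B3LYP-D3(BJ)/def2-SVP in the gas phase raises the barrier, counted from the complex of the two partners, by 2.3 kcal/mol. For the low modes, going from electronic energy to free energy (low modes after Grimme, 1 atm) at B3LYP-D3(BJ)/def2-SVP in the gas phase raises the barrier, counted from the complex of the two partners, by 1.4 kcal/mol.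

Next, keep the geometries as they are and swap the method on top of them. Side by side, the barrier in electronic energy above the complex of the two partners in the gas phase, always with the saddle point and the minima on both sides as optimised at B3LYP-D3(BJ)/def2-SVP, comes to 10.6 kcal/mol at B3LYP-D3(BJ)/def2-SVP, 10.4 kcal/mol at M06-2X/def2-TZVP, 12.6 kcal/mol at ωB97X-D/6-311+G(d,p) and 10.9 kcal/mol at ωB97M-V/def2-TZVP. Two shifts go in my notes. With B3LYP-D3(BJ)/def2-SVP as the reference, M06-2X/def2-TZVP//B3LYP-D3(BJ)/def2-SVP moves the barrier, counted from the complex of the two partners, by no more than 0.2 kcal/mol, in electronic energy in the gas phase: the two values count as about the same. The second entry: with B3LYP-D3(BJ)/def2-SVP as the reference, ωB97X-D/6-311+G(d,p)//B3LYP-D3(BJ)/def2-SVP gives a barrier, counted from the complex of the two partners, that is 2.0 kcal/mol higher, in electronic energy in the gas phase.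

Last, where the step leads. The path has a reaction energy of -56.2 kcal/mol between the minima at the two ends of the path, in electronic energy at B3LYP-D3(BJ)/def2-SVP in the gas phase. The step shows a reaction energy of -55.2 kcal/mol between the minima at the two ends of the path, in electronic energy at ωB97M-V/def2-TZVP//B3LYP-D3(BJ)/def2-SVP in the gas phase.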